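Look at the drawing before anything else. The diazo compound `COC(=O)[C:3](C)=[N+:8]=[N-:9]` carries a methyl group and an ester group on its carbon C3, and it appears unchanged in both reactions. It adds to a terminal alkyne, as drawn here for the first pair: `COC(=O)[C:3](C)=[N+:8]=[N-:9].COC(=O)C[C:5]#[CH:6]>>COC(=O)C[C:5]1=[CH:6][N:9]=[N:8][C@:3]1(C)C(=O)OC`. C3 bonds to C5, the substituted alkyne carbon, and N9 bonds to C6, the terminal carbon. Two bonds form, C3-C5 and N9-C6, and the product `COC(=O)CC1=CN=N[C@]1(C)C(=O)OC` is a ring of five atoms.

The one change stands on C5 itself, an atom of the new bond C3-C5. In the (methoxycarbonyl)methyl member the alkyne is `[CH:6]#[C:5]CC(=O)OC`, with a methylene on C5 and an ester group on that methylene. In the 1,3-dioxolan-2-yl member the alkyne is `[CH:6]#[C:5]C1OCCO1`, and C5 carries a ring carbon with two oxygens and a hydrogen on it.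

The forecaster pictured the methylene as slender near the forming C3-C5 bond. The forecaster reasoned that bringing the branched ring carbon up to C3 would cost energy at the transition state. It thought that the two ring oxygens would pull density out of the alkyne and do little for the attack of C3 on C5. It reasoned that lone pairs on those oxygens would add repulsion with the incoming diazo fragment. It concluded that the (methoxycarbonyl)methyl member should have the lower barrier, and it expected a gap of a definite size.

Unless something else is named, an energy here is an electronic energy at ωB97M-V/def2-TZVP on geometries from B3LYP-D3(BJ)/def2-SVP in the gas phase and a barrier is counted from the complex of the two partners. As to the two barriers, the blind forecast that the (methoxycarbonyl)methyl member would have the lower barrier does not hold: the barrier in electronic energy above the complex of the two partners at ωB97M-V/def2-TZVP//B3LYP-D3(BJ)/def2-SVP in the gas phase for the 1,3-dioxolan-2-yl member, 21.5 kcal/mol, is lower than that for the (methoxycarbonyl)methyl member, 23.7 kcal/mol. The blind forecast of 1.5 kcal/mol for the gap by which the (methoxycarbonyl)methyl member would lie below the other, both barriers taken in electronic energy above the complex of the two partners at ωB97M-V/def2-TZVP//B3LYP-D3(BJ)/def2-SVP in the gas phase, came out 3.7 kcal/mol too large. Read from one member to the other, the barrier in electronic energy above the complex of the two partners at ωB97M-V/def2-TZVP//B3LYP-D3(BJ)/def2-SVP in the gas phase of the 1,3-dioxolan-2-yl member lies 2.2 kcal/mol below that of the (methoxycarbonyl)methyl member.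

Now each transition state, bond by bond. By bond order is meant the Wiberg bond order in the IAO basis, by charge the IAO charge, at B3LYP-D3(BJ)/def2-SVP. The group stands on C5. The bond to ask about next is C3-C5. The two members are about the same in the C3-C5 distance, the charge on C3, the charge on N9 and the charge on C6, all at the transition state. The other new bond is N9-C6, and here the optimised structures have N9-C6 measuring 2.17 Å at the transition state of the (methoxycarbonyl)methyl member, beside N9-C6 measuring 2.20 Å at the transition state of the 1,3-dioxolan-2-yl member.

How evenly do the two new bonds come on? At the transition state of the (methoxycarbonyl)methyl member, N9-C6 and C3-C5 are about equally far along, and at the transition state of the 1,3-dioxolan-2-yl member, C3-C5 and N9-C6 are about equally far along. Along the path as a whole, the transition state is early in both members.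

Back on C5, the atom that carries the group, the charge on C5 at the transition state of the (methoxycarbonyl)methyl member, -0.05 e, is more positive than that at the transition state of the 1,3-dioxolan-2-yl member, -0.10 e.

Then comes the end of the step, the finished ring. There the reaction energy in electronic energy between the minima at the two ends of the path at ωB97M-V/def2-TZVP//B3LYP-D3(BJ)/def2-SVP in the gas phase for the (methoxycarbonyl)methyl member, -43.6 kcal/mol, is higher than that for the 1,3-dioxolan-2-yl member, -45.7 kcal/mol.

One more pair of barriers remains. The calculation also has a 21.4 kcal/mol barrier in electronic energy above the complex of the two partners at B3LYP-D3(BJ)/def2-SVP in the gas phase for the (methoxycarbonyl)methyl member. Beside it stands a 19.6 kcal/mol barrier in electronic energy above the complex of the two partners at B3LYP-D3(BJ)/def2-SVP in the gas phase for the 1,3-dioxolan-2-yl member.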